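Which bonds have to be made and broken, atom by atom, in `COC(OC)[N:9]=[C:4]=[N:7]C.C[C:2](=[O:6])[OH:10]>>COC(OC)/[N:9]=[C:4](/[NH:7]C)[O:6][C:2](C)=[O:10]`?

As drawn, from left to right, this step is an addition of a carboxylic acid to a carbodiimide over a ring of six, giving the O-acylisourea.

Two bonds have to be made, N7-H10 and C4-O6, and one has to be broken, O10-H10. Start with the left side. The carbodiimide has C4 as its central carbon, doubly bonded to N7 and to N9. N7 carries a methyl group. N9 carries a carbon that bears two methoxy groups and one hydrogen. The second molecule is acetic acid: C2 carries a methyl group, a double bond to O6 and a single bond to O10, and O10 bears H10.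

Now the right side, which is one molecule. H10 passes from O10 to N7, and N7 now carries the former H10 and its methyl group. N7-C4 drops to a single bond. C4 has three neighbours as drawn: N7, N9 and O6. N9 is the nitrogen doubly bonded to C4. O6-C2 drops to a single bond, and O6 now links C2 to C4. C2-O10 rises to a double bond, and O10, with its hydrogen gone, is the carbonyl oxygen of an acetyl group on O6.

Electronic energies in the gas phase are used throughout; both levels are run on one set of geometries, from B3LYP-D3(BJ)/def2-SVP; each reaction energy is taken between the separate, relaxed molecules of the two sides. At M06-2X/def2-TZVP this step's reaction energy is -18.9 kcal/mol; at ωB97M-V/def2-TZVP it is -19.5 kcal/mol: a shift of -0.6 kcal/mol. Over 49 counted steps of this class, the median shift is -1.0 kcal/mol, with eight of ten between -1.3 kcal/mol and -0.8 kcal/mol; among those counted, this step lies over that span. As to a further step of the class, the estimate of the reaction energy at ωB97M-V/def2-TZVP is the value at M06-2X/def2-TZVP less 1.0 kcal/mol, usually to within 0.3 kcal/mol, that span's farthest reach from its median; the margin is on the shift between the two levels alone, not on how accurate either level is. Applied to this step, the rule turns -18.9 kcal/mol into -19.9 kcal/mol (less 1.0 kcal/mol); the value computed at ωB97M-V/def2-TZVP is -19.5 kcal/mol; the difference, 0.4 kcal/mol, is outside the margin.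

How often such an estimate holds was counted on some computed cases of the class; for further cases it may hold less often.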